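Let us write down the bonds that have to be made and broken in `Brc1ccc([C:3]#[CH:1])cc1.C1CO[BH:5]O1>>Brc1ccc([C:3](=[CH2:1])[B:5]2OCCO2)cc1`: C3-B5 forms, C1-H5 forms, B5-H5 breaks. That makes two bonds formed and one broken. C3 is the alkyne carbon that carries the aryl ring with its bromine, and C1 is the terminal carbon with a hydrogen of its own. B5 is bonded to two ring oxygens and to H5. On the right-hand side, C3 carries B5 and the aryl ring, C1 carries the former H5 and its own hydrogen, and C3-C1 is drawn double where the left-hand side draws it triple.

As drawn, from left to right, this step is a hydroboration of an alkyne by a free monomeric borane, boron and hydrogen adding to one side over four centres.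

One saddle point lies between these two ends, and we want to talk about its height. How high is it? From which starting point do we count it? And when we keep the structures as they are and change the method, what does the count become?

We need our terms on the board now, while nothing has been quoted yet. The setting, unless another is named: electronic energy, ωB97M-V/def2-TZVP//B3LYP-D3(BJ)/def2-SVP, the gas phase, with a barrier measured from the separated molecules. On that footing the saddle point of this step has a 34.1 kcal/mol barrier at ωB97M-V/def2-TZVP//B3LYP-D3(BJ)/def2-SVP in the gas phase, in electronic energy, above the separated molecules.

Now we let the two partners meet, and we move our zero to the minimum at the reactant end of the path. Counted this way, the same saddle point has a 39.9 kcal/mol barrier at ωB97M-V/def2-TZVP//B3LYP-D3(BJ)/def2-SVP in the gas phase, in electronic energy, above the complex of the two partners.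

Nothing on the board has moved except the zero, so how far apart do the two zeros lie? Counted from the complex of the two partners the barrier in electronic energy at B3LYP-D3(BJ)/def2-SVP in the gas phase is 7.8 kcal/mol higher than counted from the separated molecules. Keep basis-set superposition in mind: with a double-zeta basis, partners that sit close use each other's basis functions, so the complex and the saddle point both come out a few kcal/mol too low relative to the separated molecules.

Let us go back to the separated molecules as our zero and leave it there for a while. The structures stay untouched, and each method in turn is asked for the energy of the same points. Here, level after level on the same structures (the saddle point and the minima on both sides, from B3LYP-D3(BJ)/def2-SVP), the barrier in electronic energy above the separated molecules in the gas phase reads 30.7 kcal/mol at B3LYP-D3(BJ)/def2-SVP, 39.8 kcal/mol at B3LYP/6-31G(d), 36.8 kcal/mol at B3LYP-D3(BJ)/def2-TZVP, 34.6 kcal/mol at ωB97X-D/def2-TZVP and 34.1 kcal/mol at ωB97M-V/def2-TZVP.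

Each of these entries can also be written as a shift, with the geometry's own method as the yardstick. We take them one line at a time. With B3LYP-D3(BJ)/def2-SVP as the reference, B3LYP/6-31G(d)//B3LYP-D3(BJ)/def2-SVP gives a barrier, counted from the separated molecules, that is 9.1 kcal/mol higher, in electronic energy in the gas phase. On the next line, with B3LYP-D3(BJ)/def2-SVP as the reference, B3LYP-D3(BJ)/def2-TZVP//B3LYP-D3(BJ)/def2-SVP gives a barrier, counted from the separated molecules, that is 6.1 kcal/mol higher, in electronic energy in the gas phase. On the line below that, with B3LYP-D3(BJ)/def2-SVP as the reference, ωB97X-D/def2-TZVP//B3LYP-D3(BJ)/def2-SVP gives a barrier, counted from the separated molecules, that is 3.9 kcal/mol higher, in electronic energy in the gas phase.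

That leaves the far end of the path, where C3-B5 and C1-H5 stand complete and the alkene is drawn.

The step has a -43.4 kcal/mol reaction energy at B3LYP-D3(BJ)/def2-SVP in the gas phase, in electronic energy, between the minima at the two ends of the path.

The step also shows a -42.4 kcal/mol reaction energy at ωB97M-V/def2-TZVP//B3LYP-D3(BJ)/def2-SVP in the gas phase, in electronic energy, between the minima at the two ends of the path.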